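`C[O:9][C:5][CH2:8]c1cccc(C(F)(F)F)c1`

Bonds to account for: H8-C5 has to be made and H8-C8 has to be broken, in the step drawn as `C[O:9][C:5][CH2:8]c1cccc(C(F)(F)F)c1>>C[O:9]/[CH:5]=[CH:8]\c1cccc(C(F)(F)F)c1`. As drawn, from left to right, this step is a 1,2-shift of hydrogen in a singlet carbene.

Left side: `C[O:9][C:5][CH2:8]c1cccc(C(F)(F)F)c1`. Note to self: C5 is the carbene carbon, it has two neighbours in the drawing, O9 and C8, and it bears no hydrogen. O9 is the oxygen of a methoxy group, and its other bond goes to the methyl carbon. C8 is a methylene carbon with two hydrogens, H8 being the one that moves, and it is also bonded to a benzene ring. That ring carries a trifluoromethyl group meta to C8. Right side: `C[O:9]/[CH:5]=[CH:8]\c1cccc(C(F)(F)F)c1`, an enol ether and an isomer of the carbene, with the same atoms in a new arrangement. H8 passes from C8 to C5, and the new H8-C5 bond gives C5 three neighbours: O9, C8 and H8. C8 now has one hydrogen and the ring. C8-C5 rises to a double bond. As drawn, O9 and the ring stand cis across that double bond. Neither side has a formal charge on any atom.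

The energies are electronic, in the gas phase; reaction energies are differences between the reactant and the product, each at its lowest located minimum; one set of geometries, optimised at B3LYP-D3(BJ)/def2-SVP, serves both levels. This step's reaction energy is -55.4 kcal/mol at B3LYP-D3(BJ)/def2-SVP and -53.2 kcal/mol at B3LYP-D3(BJ)/def2-TZVP: a shift of +2.2 kcal/mol. For this class (117 counted steps), the shift has a median of +1.5 kcal/mol, eight of ten from +0.7 kcal/mol to +2.2 kcal/mol; this step, one of those counted, lies at the upper end of that span. For a further step in this class, add 1.5 kcal/mol to the value at B3LYP-D3(BJ)/def2-SVP, and the result estimates its reaction energy at B3LYP-D3(BJ)/def2-TZVP, usually to within 0.8 kcal/mol, that span's farthest reach from its median; the margin tells how well the one level can stand in for the other in this class, not how accurate either is. Worked on this step, -55.4 kcal/mol plus 1.5 kcal/mol makes -53.9 kcal/mol; the calculation at B3LYP-D3(BJ)/def2-TZVP has -53.2 kcal/mol, a gap of 0.7 kcal/mol, inside the margin.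

How often such an estimate holds was counted on some computed cases of the class; for further cases it may hold less often.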